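Bonds to make and break, read straight off the reaction: `C/[CH:6]=[CH:9]/[CH:3]=[CH:2]/C#N.N#C[C:7]#[C:1]C#N>>C[C@@H:6]1[CH:9]=[CH:3][C@H:2](C#N)[C:1](C#N)=[C:7]1C#N`. As drawn, from left to right, this step is a Diels-Alder reaction with an alkyne as the dienophile. Two bonds form: C6-C7 and C2-C1. Nothing breaks outright, and the other four entries on my list are changes of bond order. C6-C9 drops to a single bond. C3-C2 drops to a single bond as well. C9-C3 rises to a double bond. C7-C1 goes from a triple bond to a double bond.

Now who carries what. The diene is an open chain: a methyl group on C6, then C9 and C3, then C2 with a cyano group on it. Each of these four chain carbons bears one hydrogen, and both double bonds are drawn trans. Note for later: the two ends of the diene differ, methyl at C6 and cyano at C2. The other partner is a bare triple bond between C7 and C1, with a cyano group on each of the two carbons and hydrogen nowhere. Its two ends are identical as drawn, so the labels alone tell C7 from C1. The methyl end of the diene bonds to C7, the cyano end to C1. Every atom of both molecules ends up in the one product, and every hydrogen stays on its carbon.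

New in the product is a six-membered carbon ring with double bonds at C9-C3 and C7-C1. C6 now bears its methyl group and a hydrogen, C2 its cyano group and a hydrogen, both as drawn stereocentres, and C1 and C7 each bear a cyano group on a ring double bond.

Electronic energies in the gas phase, barriers from the separated molecules; both levels on geometries from B3LYP-D3(BJ)/def2-SVP. 19.9 kcal/mol at M06-2X/def2-TZVP, 19.9 kcal/mol at ωB97M-V/def2-TZVP: this step's barrier moves by 0.0 kcal/mol between the two. That move has a median of +0.1 kcal/mol in its class (78 steps computed alike) and runs from -0.5 kcal/mol to +0.7 kcal/mol in eight of ten: this step lies inside that span. A small median move, +0.1 kcal/mol: on a next step of this class computed alike allow for 0.6 kcal/mol around the barrier at M06-2X/def2-TZVP with the median added: so near the sum came to the barrier at ωB97M-V/def2-TZVP in eight of ten or more of these steps. This step's own sum, 20.0 kcal/mol, misses its barrier at ωB97M-V/def2-TZVP by 0.1 kcal/mol: within the allowance.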